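We have two bonds to break on this board, and the reaction stands here as drawn: `CO[C:9]1=[C:4](C2CC2)[C@@H:7]2CC[C@H:6]1[C:5]2=[O:3]>>CO[C:9]1=[CH:6]CC[CH:7]=[C:4]1C1CC1.[C-:5]#[O+:3]`. The two are C7-C5 and C6-C5, the links that hold the carbonyl carbon C5 as a one-atom bridge between C7 and C6. Nothing forms between atoms that were apart. The other changes are changes of bond order: C7-C4 rises to a double bond, C9-C6 rises to a double bond, C4-C9 drops to a single bond, and C5-O3 rises to a triple bond in the carbon monoxide. On the left, the six-membered ring carries the methoxy group on C9 and the cyclopropyl group on C4; on the right, that ring stands alone, with C5 and O3 gone as a separate molecule. As drawn, from left to right, this step is a cheletropic loss of carbon monoxide from a cyclic ketone to a diene.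

We found the saddle point and the minima on both sides by optimising at B3LYP-D3(BJ)/def2-SVP, and every other level we look at today is a single point on those geometries. Before any energy goes on the board, we fix one convention. The level is B3LYP-D3(BJ)/def2-SVP in the gas phase and the energies are given in electronic energy, unless something else is named; a barrier is counted from the reactant at its lowest located minimum. What happens to this one saddle point when we leave the geometry's own level? Which way does each shift go, and by how many kilocalories?

We start with the level where functional and basis set both change. In electronic energy in the gas phase, the change from B3LYP-D3(BJ)/def2-SVP to M06-2X/def2-TZVP//B3LYP-D3(BJ)/def2-SVP moves the barrier, counted from the reactant at its lowest located minimum, by 0.9 kcal/mol, which counts as about the same. The remaining two levels carry one functional between them and differ in basis set, and we take them in turn, with the geometries untouched. In electronic energy in the gas phase, the change from B3LYP-D3(BJ)/def2-SVP to ωB97X-D/6-311+G(d,p)//B3LYP-D3(BJ)/def2-SVP raises the barrier, counted from the reactant at its lowest located minimum, by 5.9 kcal/mol. The last level keeps that functional under a different basis set name. In electronic energy in the gas phase, the change from B3LYP-D3(BJ)/def2-SVP to ωB97X-D/def2-TZVP//B3LYP-D3(BJ)/def2-SVP raises the barrier, counted from the reactant at its lowest located minimum, by 5.7 kcal/mol.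

How high, then, does the saddle point stand on each level?

With the saddle point and the minima on both sides kept as optimised at B3LYP-D3(BJ)/def2-SVP, the barrier in electronic energy above the reactant at its lowest located minimum in the gas phase comes to 34.2 kcal/mol at B3LYP-D3(BJ)/def2-SVP, 35.1 kcal/mol at M06-2X/def2-TZVP, 40.2 kcal/mol at ωB97X-D/6-311+G(d,p) and 39.9 kcal/mol at ωB97X-D/def2-TZVP.

Now the product side: the diene and carbon monoxide against the bicyclic ketone. What energy lies between them, level by level? In the calculation the list opens with a 9.3 kcal/mol reaction energy in electronic energy between the separate, relaxed molecules of the two sides at B3LYP-D3(BJ)/def2-SVP in the gas phase. Next comes a 3.3 kcal/mol reaction energy in electronic energy between the separate, relaxed molecules of the two sides at M06-2X/def2-TZVP//B3LYP-D3(BJ)/def2-SVP in the gas phase. Then we write down a 9.3 kcal/mol reaction energy in electronic energy between the separate, relaxed molecules of the two sides at ωB97X-D/6-311+G(d,p)//B3LYP-D3(BJ)/def2-SVP in the gas phase. The list closes with an 8.3 kcal/mol reaction energy in electronic energy between the separate, relaxed molecules of the two sides at ωB97X-D/def2-TZVP//B3LYP-D3(BJ)/def2-SVP in the gas phase.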